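The reactant `C[CH:7](C)[C:4](N)(O)[CH:3]=O` carries its reacting atoms in a short chain. C4 is a saturated carbon bearing an amino group and a hydroxyl group. On one side it is bonded to C3, the carbon of a formyl group, and on the other side to C7, a methine carbon that holds two methyl groups and the hydrogen H7. The products are `C[C:7](C)=[C:4](N)O` and `O=[CH2:3]`. To get there, C7-H7 breaks, C3-H7 forms, C4-C3 breaks, and C4-C7 rises to a double bond. H7 thus travels from C7 to C3 across C4, and the reacting atoms H7, C7, C4 and C3 make a ring of four atoms at the transition state.

From these structures the forecaster reasoned that a hydrogen shift within so small a ring would be costly, since the migrating hydrogen could not lie on a straight line between the two carbons. It reasoned further that the amino and hydroxyl groups on C4 should ease the release of the electrons of the bond to the formyl carbon, and that they should steady positive character on C4 and C7. The formyl carbon was thought to be a natural acceptor for a hydride-like H7. The barrier was therefore expected to be high, but softened by the substituents. The forecaster argued that the hydrogen would move to C3 first and that the rupture of the carbon-carbon bond would come only afterwards. It pictured a path in two stages, a transfer of hydrogen and then a cleavage, with a single transition state expected near the middle of the overall change.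

The path can now be followed from the reactant end. Two conventions apply: bond orders are Wiberg bond orders in the IAO basis and charges are IAO charges, and what follows is electronic energy at B3LYP-D3(BJ)/def2-SVP in the gas phase wherever nothing else is named, with each barrier counted from the minimum at the reactant end of the path.

The place to look is the top of the profile, where H7 stands between its two carbons and C4 is still attached to the formyl carbon: 43% into the stretch of the path in which the bonds change, the electronic energy at B3LYP-D3(BJ)/def2-SVP in the gas phase stands at 59.4 kcal/mol above the minimum at the reactant end of the path; C3-H7 is 1.22 Å long (bond order 0.66), C7-H7 is 1.68 Å long (0.21), C4-C3 is 1.64 Å long (0.75). This point is the saddle point itself, as the transition state comes at 43% of the stretch of the path in which the bonds change. Regarding its position, the blind forecast that the transition state would be central holds: judged by how far the bond changes have come, the transition state is central.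

How do the three bonds stand relative to each other there? The bond orders answer that C7-H7 is further along than C4-C3 at the transition state, and at the transition state, C4-C3 is less advanced than C3-H7. Over the whole path the midpoints of the changes can be located: C3-H7 is half changed at 34% of the stretch of the path in which the bonds change, whereas C4-C3 is half changed at 64% of that stretch. Concerning the sequence, the blind forecast that C3-H7 would change before C4-C3 along the path holds: along the path C4-C3 lags behind C3-H7. The forecast that the path would run in two stages does not hold: along the path the bonds change in one stage.

What remains to be seen is the separation of the formaldehyde fragment from C4 near the product end. There, 97% into the stretch of the path in which the bonds change, the electronic energy at B3LYP-D3(BJ)/def2-SVP in the gas phase stands at 32.2 kcal/mol above the minimum at the reactant end of the path; C3-H7 is 1.11 Å long (bond order 0.91), C7-H7 is 2.33 Å long (0.00), C4-C3 is 2.17 Å long (0.19).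

The height of the climb is the final question. The path's own profile yields a barrier in electronic energy above the minimum at the reactant end of the path at B3LYP-D3(BJ)/def2-SVP in the gas phase that comes to 59.4 kcal/mol. A single-point evaluation on the same geometries returns a barrier in electronic energy above the minimum at the reactant end of the path at ωB97M-V/def2-TZVP//B3LYP-D3(BJ)/def2-SVP in the gas phase that comes to 63.4 kcal/mol. As to the height, the blind forecast of 52.0 kcal/mol for the barrier in electronic energy above the minimum at the reactant end of the path at B3LYP-D3(BJ)/def2-SVP in the gas phase lies 7.4 kcal/mol under the calculated value.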